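`CC(=O)[C:1](/[CH:2]=[CH:4]/COC[CH:5]=[CH2:9])=[CH2:8]`

Start with what you can read off the drawing, before any energy comes in. C1 carries an acetyl group and is double-bonded to the methylene end C8. Next to C1 stands C2, and C2 is double-bonded to C4. C4 carries a methylene group, which leads through an ether oxygen and a second methylene group to C5. C5 in turn is double-bonded to the terminal carbon C9. Here is the step: `CC(=O)[C:1](/[CH:2]=[CH:4]/COC[CH:5]=[CH2:9])=[CH2:8]>>CC(=O)[C:1]1=[CH:2][C@@H:4]2COC[C@@H:5]2[CH2:9][CH2:8]1`. The step drawn here, read from left to right, is an intramolecular Diels-Alder reaction.

Which bonds have to change? Two bonds form, C4-C5 and C8-C9. C1-C8, C4-C2 and C5-C9 each drop to a single bond, and C2-C1 rises to a double bond. In the product as drawn, a six-membered ring shares one bond with a five-membered ring that holds the oxygen.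

What would a forecaster say from these structures alone? The forecaster judged the height of the barrier from an alkene with no activating group. It argued that the short ether tether would pull C5 close to C4 before C9 could reach C8. It expected C4-C5 to change before C8-C9. The forecaster concluded that the transition state would be central and that both new bonds would be partly formed there. It assumed that the path would run in one stage and that no intermediate would appear.

Now walk along the path with me. Unless the sentence names something else, read every energy as electronic energy at B3LYP-D3(BJ)/def2-SVP in the gas phase and every barrier as measured from the minimum at the reactant end of the path. For the bonds, the bond orders are of Wiberg's kind, in the IAO basis.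

Where does the transition state lie? The transition state comes at 41% of the stretch of the path in which the bonds change. The blind forecast that the transition state would be central does not hold: judged by how far the bond changes have come at the transition state, 31% on average (under 40% early, over 60% late), the transition state is early; the per cent of the stretch says where it lies on the way, which is another measure.

How high is that pass? The calculation gives a 19.2 kcal/mol barrier above the minimum at the reactant end of the path, in electronic energy at ωB97M-V/def2-TZVP//B3LYP-D3(BJ)/def2-SVP in the gas phase. Beside it stands a 14.0 kcal/mol barrier above the minimum at the reactant end of the path, in electronic energy at B3LYP-D3(BJ)/def2-SVP in the gas phase. The blind forecast of 24.0 kcal/mol for the barrier in electronic energy above the minimum at the reactant end of the path at B3LYP-D3(BJ)/def2-SVP in the gas phase lies 10.0 kcal/mol over the calculated value.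

How many stages does the path have? The blind forecast that the path would run in one stage holds: the path has a single stage.

Now put your eye on C4 and C5, then on C8 and C9. 50% of the way along the stretch of the path in which the bonds change, the electronic energy at B3LYP-D3(BJ)/def2-SVP in the gas phase lies 12.8 kcal/mol above the minimum at the reactant end of the path; C4-C5 measures 2.31 Å (bond order 0.36), C8-C9 measures 2.08 Å (0.54). As to the sequence, the blind forecast that C4-C5 would change before C8-C9 along the path has the numbers leaning against it: they put C8-C9 ahead, though not by enough on every measure for a firm call.

Keep to the same atoms, C4, C5, C8 and C9. 96% of the way along the stretch of the path in which the bonds change, the electronic energy at B3LYP-D3(BJ)/def2-SVP in the gas phase lies 29.9 kcal/mol below the minimum at the reactant end of the path; C4-C5 measures 1.76 Å (bond order 0.89), C8-C9 measures 1.58 Å (0.98). The path goes on beyond the point at 96% of that stretch: the energy there is still 14.3 kcal/mol above the minimum at the product end of the path. The step as a whole comes to a reaction energy of -44.2 kcal/mol between the minima at the two ends of the path, in electronic energy at B3LYP-D3(BJ)/def2-SVP in the gas phase.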